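`O=[C:6]=[CH:1]Br.FC(F)[CH:9]=[O:3]>>O=[C:6]1[C@H:1](Br)[C@H:9](C(F)F)[O:3]1`

`O=[C:6]=[CH:1]Br.Clc1ccccc1[CH:9]=[O:3]>>O=[C:6]1[C@H:1](Br)[C@H:9](c2ccccc2Cl)[O:3]1`

One class holds both reactions shown: taken from left to right as drawn, either one is a [2+2] cycloaddition of a ketene with a carbonyl compound to a beta-lactone.

The single change between the two structures is the group on C9: a difluoromethyl group in the difluoromethyl member, a 2-chlorophenyl group in the 2-chlorophenyl member. The left-hand side of each reaction holds two separate molecules. One is the ketene, with C1 bearing bromine and hydrogen and doubly bonded to C6, which carries the ketene oxygen. The other is the carbonyl compound, with C9 doubly bonded to O3 and bearing hydrogen and the changed group. The right-hand side of each reaction is one molecule, a four-membered ring. In both members C1-C9 forms and C6-O3 forms, and these two new bonds close that ring. C1-C6 drops to a single bond, and C9-O3 drops to a single bond. C1 and C9 are drawn as stereocentres on the right-hand side. The changed group sits on C9, an atom whose bonds change, on both sides: on the left on the carbonyl carbon, on the right on a ring atom bonded to O3 and to the bromine-bearing C1. The two fluorines of the difluoromethyl group stand on the carbon bonded to C9, and the chlorine of the 2-chlorophenyl group stands on the ring carbon next to the one bonded to C9.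

Structures are not part of the comparison: reactants and products are those optimised at B3LYP-D3(BJ)/def2-SVP for both levels; the reaction energies compared are electronic ones, for the gas phase; one definition serves both members: right-hand side less left-hand side, taken between the separate, relaxed molecules of the two sides; lower means more negative or less positive, and a lower member is named only where the two differ by more than 1.0 kcal/mol.

The difluoromethyl member's reaction energy at B3LYP/def2-SVP amounts to -33.8 kcal/mol, the 2-chlorophenyl member's to -26.5 kcal/mol: the difluoromethyl member is lower in reaction energy by 7.3 kcal/mol.

The difluoromethyl member has a reaction energy of -38.9 kcal/mol at B3LYP-D3(BJ)/def2-SVP, the 2-chlorophenyl member one of -34.1 kcal/mol, so that the difluoromethyl member lies 4.8 kcal/mol lower.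

The difference, the 2-chlorophenyl member's reaction energy less the difluoromethyl member's, is itself a reaction energy: that of a formal exchange, the 2-chlorophenyl member's reaction run forwards and the difluoromethyl member's run backwards.

Between B3LYP/def2-SVP and B3LYP-D3(BJ)/def2-SVP the shifts in reaction energy are -5.1 kcal/mol for the difluoromethyl member, -7.6 kcal/mol for the 2-chlorophenyl member; the difference was +7.3 kcal/mol and becomes +4.8 kcal/mol: a change of 2.5 kcal/mol.

The count for this class covers 461 pairs built from 357 reactions: a reaction energy shifts by 5.4 kcal/mol in the median, a difference by 0.9 kcal/mol (sizes only); eight in ten differences change by 1.5 kcal/mol at most; 396 pairs can be ranked at B3LYP/def2-SVP, and at B3LYP-D3(BJ)/def2-SVP the ranking is unchanged in 379, reversed in none and lost, as too close, in 17; this pair is one of the pairs counted for the class.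

In the case of one more pair from this class, take the difference at B3LYP-D3(BJ)/def2-SVP to be its value at B3LYP/def2-SVP: within 1.5 kcal/mol of that value eight times out of ten; the lower member stays the lower in 379 of 396 pairs that can be ranked; single reaction energies are shifted at least twice as much, 5.4 kcal/mol against 0.9 kcal/mol in the median; the counts compare one setting with the other and give no verdict on either level.

This pair's own difference changes by 2.5 kcal/mol between the two settings, outside the rule's 1.5 kcal/mol; at B3LYP/def2-SVP as at B3LYP-D3(BJ)/def2-SVP, the lower reaction energy belongs to the difluoromethyl member.

How often such an estimate holds was counted on some computed cases of the class; for further cases it may hold less often.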